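Let us begin with what the drawing gives us. The azide is `C[N:6]=[N+:4]=[N-:3]`, with the methyl group on N6 and nothing on the terminal N3. The alkene is `COC(=O)O[C:5]1=[CH:1]CCCC1`: C5 carries the oxygen of the methyl carbonate and C1 carries one hydrogen. That alkene sits in a six-membered carbon ring. The whole step reads `C[N:6]=[N+:4]=[N-:3].COC(=O)O[C:5]1=[CH:1]CCCC1>>COC(=O)O[C@@:5]12CCCC[C@@H:1]1[N:6](C)[N:4]=[N:3]2`.

As drawn, from left to right, this step is a 1,3-dipolar cycloaddition of an azide to an alkene.

On the board, N6-C1 forms and N3-C5 forms. C1-C5 drops to a single bond, and so does N6-N4. The reacting atoms make a ring of five atoms at the transition state.

How high should that climb be? The forecaster reasoned that the oxygen on C5 would push electron density toward C1. It reasoned that the carbonate acyl group would withdraw from that oxygen, so the alkene should be only mildly activated. The forecaster expected a barrier somewhat above that of an unsubstituted alkene with methyl azide. It expected the loss of the trisubstituted alkene's stabilisation to add to the climb.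

And the energy of the whole step? The forecaster reasoned that two new carbon-nitrogen sigma bonds would pay for one carbon-carbon pi bond and one nitrogen-nitrogen pi bond. It expected the bicyclic product with its fully substituted carbon to give some of that back, and it expected a moderately exothermic step.

Now we turn to the calculation. Energies are given in electronic energy at ωB97M-V/def2-TZVP//B3LYP-D3(BJ)/def2-SVP in the gas phase and a barrier is counted from the separated molecules, unless something else is named. For our saddle point we get a barrier that comes to 21.6 kcal/mol above the separated molecules, in electronic energy at ωB97M-V/def2-TZVP//B3LYP-D3(BJ)/def2-SVP in the gas phase. The blind forecast of 22.0 kcal/mol for the barrier in electronic energy above the separated molecules at ωB97M-V/def2-TZVP//B3LYP-D3(BJ)/def2-SVP in the gas phase was 0.4 kcal/mol too high, which counts as a hit.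

Next, the starting point of the count. The two partners form a complex at the reactant end of the path, and from there the step has a barrier that comes to 27.4 kcal/mol above the complex of the two partners, in electronic energy at ωB97M-V/def2-TZVP//B3LYP-D3(BJ)/def2-SVP in the gas phase.

We can ask the same thing at the level of the geometries. Counted from the complex of the two partners the barrier in electronic energy at B3LYP-D3(BJ)/def2-SVP in the gas phase is 8.9 kcal/mol higher than counted from the separated molecules. One caution: in a basis of this size each partner borrows the other's basis functions once the two are close, which lowers the complex and the transition state by a few kcal/mol against the separated molecules (basis-set superposition).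

Now we keep the structures and change the method. Side by side, with the saddle point and the minima on both sides kept as optimised at B3LYP-D3(BJ)/def2-SVP, the barrier in electronic energy above the separated molecules in the gas phase comes to 14.9 kcal/mol at B3LYP-D3(BJ)/def2-SVP, 18.1 kcal/mol at M06-2X/6-31G(d), 24.1 kcal/mol at M06-2X/def2-TZVP, 19.6 kcal/mol at ωB97X-D/def2-SVP and 21.6 kcal/mol at ωB97M-V/def2-TZVP. We take the shifts one at a time. To begin, in electronic energy in the gas phase, the change from B3LYP-D3(BJ)/def2-SVP to M06-2X/6-31G(d)//B3LYP-D3(BJ)/def2-SVP raises the barrier, counted from the separated molecules, by 3.2 kcal/mol. Next, in electronic energy in the gas phase, the change from B3LYP-D3(BJ)/def2-SVP to ωB97X-D/def2-SVP//B3LYP-D3(BJ)/def2-SVP raises the barrier, counted from the separated molecules, by 4.7 kcal/mol. And for the remaining case, in electronic energy in the gas phase, the change from B3LYP-D3(BJ)/def2-SVP to M06-2X/def2-TZVP//B3LYP-D3(BJ)/def2-SVP raises the barrier, counted from the separated molecules, by 9.2 kcal/mol.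

Solvent comes last on our board. The barrier, counted from the separated molecules, rises by 3.0 kcal/mol on the way from the gas phase into a conductor-like polarizable continuum model of acetonitrile, at B3LYP-D3(BJ)/def2-SVP, in electronic energy, and the barrier, counted from the separated molecules, rises by 1.7 kcal/mol on the way from the gas phase into the SMD (solvation model based on density) continuum model of acetonitrile, at B3LYP-D3(BJ)/def2-SVP, in electronic energy. The barrier, counted from the separated molecules, rises by 1.7 kcal/mol on the way from the gas phase into a conductor-like polarizable continuum model of toluene, at B3LYP-D3(BJ)/def2-SVP, in electronic energy, and the barrier, counted from the separated molecules, moves by 0.4 kcal/mol on the way from the gas phase into the SMD (solvation model based on density) continuum model of toluene, at B3LYP-D3(BJ)/def2-SVP, in electronic energy: the two values count as about the same.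

Where does the step lead? The path ends with a reaction energy that comes to -24.9 kcal/mol between the minima at the two ends of the path, in electronic energy at ωB97M-V/def2-TZVP//B3LYP-D3(BJ)/def2-SVP in the gas phase. The geometry's own method gives a reaction energy that comes to -19.2 kcal/mol between the minima at the two ends of the path, in electronic energy at B3LYP-D3(BJ)/def2-SVP in the gas phase. The full count gives a reaction energy that comes to -33.7 kcal/mol between the separate, relaxed molecules of the two sides, in electronic energy at ωB97M-V/def2-TZVP//B3LYP-D3(BJ)/def2-SVP in the gas phase. The blind forecast of -27.0 kcal/mol for the reaction energy in electronic energy between the separate, relaxed molecules of the two sides at ωB97M-V/def2-TZVP//B3LYP-D3(BJ)/def2-SVP in the gas phase was 6.7 kcal/mol too high.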